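`COc1cccc(-c2ccc[c:3]([N+:7]#[C-:6])c2)c1`

Notes to self on this one. The reacting atoms are in an isocyano group on a benzene ring: C3 is a ring carbon, its two ring neighbours each carry a hydrogen, and its third bond goes to N7, which in turn is bonded to the terminal atom C6. The reaction as drawn: `COc1cccc(-c2ccc[c:3]([N+:7]#[C-:6])c2)c1>>COc1cccc(-c2ccc[c:3]([C:6]#[N:7])c2)c1`. As drawn, from left to right, this step is a rearrangement of an isocyanide to a nitrile.

Start with the reactant, `[C-:6]#[N+:7][c:3]1cccc(-c2cccc(OC)c2)c1`. It has two benzene rings joined by a single carbon-carbon bond. On the ring that holds C3, the isocyano group stands meta to that link. The other ring has a methoxy group, also meta to the link. Neither the methoxy group nor the link is bonded directly to C3, N7 or C6, and the atoms directly on C3 are two ring carbons and N7. N7 has the formal plus charge, C6 has the formal minus charge, and the two are drawn with a triple bond between them.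

Now the changes. Two bonds are involved, and both are at C3: C3-N7 breaks and C3-C6 forms. Nothing enters or leaves, and reactant and product are isomers. The triple bond between the two atoms of the group is drawn in both structures, and the methoxy group, both rings and the link between them are untouched. What is new in the product, `COc1cccc(-c2ccc[c:3]([C:6]#[N:7])c2)c1`, is the bond from C3 to C6: C3 now bears a cyano group, with N7 as its terminal atom, and the structure is drawn with no formal charges.

Both barriers are electronic energies in the gas phase, counted from the reactant at its lowest located minimum, on geometries from B3LYP-D3(BJ)/def2-SVP. From B3LYP-D3(BJ)/def2-SVP to B3LYP-D3(BJ)/def2-TZVP this step's barrier goes from 42.1 kcal/mol to 39.3 kcal/mol: by -2.8 kcal/mol. In its class, 192 steps computed alike, the same change comes to -2.8 kcal/mol in the median and to between -3.4 kcal/mol and -2.5 kcal/mol in eight of ten: this step lies inside that span. The barrier at B3LYP-D3(BJ)/def2-SVP with the class's median added came within 0.6 kcal/mol of the barrier at B3LYP-D3(BJ)/def2-TZVP in eight of ten or more of these steps: allow for as much on a next step of the class. On this step itself 42.1 kcal/mol with the median added gives 39.3 kcal/mol, 0.0 kcal/mol from the 39.3 kcal/mol at B3LYP-D3(BJ)/def2-TZVP: within that allowance.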